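What does it take to carry `CC/[N:5]=[C:7](\C)[N:1](C)[C:9](=O)C(F)(F)F>>CC[N:5](/[C:7](C)=[N:1]/C)[C:9](=O)C(F)(F)F` from left to right, and how far does its barrier depend on the kind of calculation?

C9-N5 has to form and C9-N1 has to break. As drawn, from left to right, this step is a 1,3-shift of an acyl group between the two nitrogens of an amidine.

Start with the reactant. The amidine carbon, C7, bears a methyl group and has a double bond to N5 and a single bond to N1. N5 carries an ethyl group. N1 carries a methyl group as well as the acyl group, and its three bonds are all single. That acyl group is a trifluoroacetyl group: its carbonyl carbon, C9, bears a doubly bonded oxygen and a trifluoromethyl group, and its third bond runs to N1. N5 and N1 are both bonded to C7: the old and the new bond to C9 lie at the two ends of one nitrogen-carbon-nitrogen unit.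

The product is again an amidine, with the acyl group on the other nitrogen. N1-C7 rises to a double bond and C7-N5 drops to a single bond. N5 now bears the ethyl group and C9, and N1 bears its methyl group beside the new double bond.

The geometries come from B3LYP-D3(BJ)/def2-SVP; the barriers, electronic energies in the gas phase, count from the reactant at its lowest located minimum. Between M06-2X/def2-TZVP and ωB97M-V/def2-TZVP this step's barrier moves by -2.2 kcal/mol: from 24.3 kcal/mol to 22.1 kcal/mol. Over 76 steps of the class, computed alike, that change has a median of -1.8 kcal/mol; its middle eight tenths run from -2.2 kcal/mol to -1.3 kcal/mol: this step lies at the lower edge of that span. The barrier at ωB97M-V/def2-TZVP of a next step computed alike is estimated by its barrier at M06-2X/def2-TZVP with the class's median added, give or take 0.5 kcal/mol: of the steps counted, eight of ten or more bear that out. This step's own barriers, 24.3 kcal/mol at M06-2X/def2-TZVP and 22.1 kcal/mol at ωB97M-V/def2-TZVP, differ by 2.2 kcal/mol; adding the median gives 22.5 kcal/mol and leaves 0.4 kcal/mol: within the allowance. This step belongs to the 76 steps counted.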